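`N#CC[N:6]=[N+:1]=[N-:7].CS(=O)(=O)/[CH:3]=[CH:8]/C>>CS(=O)(=O)[C@H:3]1[N:6](CC#N)[N:1]=[N:7][C@@H:8]1C`

`N#CC[N:6]=[N+:1]=[N-:7].C/[CH:3]=[CH:8]/C>>C[C@H:3]1[N:6](CC#N)[N:1]=[N:7][C@@H:8]1C`

As drawn, from left to right, either reaction is a 1,3-dipolar cycloaddition of an azide to an alkene.

Both reactions start from the same azide, cyanomethyl azide, a chain of three nitrogen atoms: N6 carries the cyanomethyl group, N1 in the middle bears the formal positive charge, and N7 at the end bears the formal negative charge. Both also have a reacting alkene bond, C3-C8, drawn trans, with a methyl group on C8. In the methylsulfonyl member and the methyl member alike, two new bonds form, N6-C3 and N7-C8. The C3-C8 bond drops to a single bond, as does the N6-N1 bond, and no bond is drawn as breaking outright. The one group that is changed stands on C3, an alkene carbon and the atom that takes up the new bond to N6. The methylsulfonyl member has a methylsulfonyl group there, attached through sulfur. The methyl member has a methyl group there, and its alkene carbons C3 and C8 each carry a methyl group. Each product is a five-membered ring of N6, N1, N7, C8 and C3, with a double bond between N1 and N7. The ring keeps the cyanomethyl group on N6, the methyl group on C8 and the changed group on C3.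

The level B3LYP-D3(BJ)/def2-SVP and the gas phase hold for every barrier here; the geometries come from B3LYP-D3(BJ)/def2-SVP for both kinds of energy, the harmonic frequencies from the same level; either member's barrier starts from the separated molecules; gaps of 1.0 kcal/mol or less are left uncalled; 298.15 K and 1 atm, ideal gas, are the conditions of the free energies; at the saddle point the two molecules move as one: of two molecules' translation and rotation only one molecule's is left, and the free energy counts that loss where the electronic energy does not. The methylsulfonyl member's barrier stands at 7.5 kcal/mol and the methyl member's at 12.5 kcal/mol in electronic energy; the methylsulfonyl member's is the lower by 5.0 kcal/mol. In free energy one finds a barrier of 22.5 kcal/mol for the methylsulfonyl member and of 25.7 kcal/mol for the methyl member: the two lie 3.2 kcal/mol apart, and the methylsulfonyl member has the lower barrier. Between electronic energy and free energy the two barriers move by +15.0 kcal/mol (the methylsulfonyl member) and +13.2 kcal/mol (the methyl member); taken as the methyl member's barrier less the methylsulfonyl member's, the gap is +5.0 kcal/mol in electronic energy and +3.2 kcal/mol in free energy, a move of 1.8 kcal/mol. With 490 pairs of 505 reactions of this class counted, a barrier's move has a median size of 13.8 kcal/mol, a gap's move one of 0.5 kcal/mol, and eight of ten gaps move by no more than 1.0 kcal/mol; among the 278 pairs with a called gap in electronic energy the order is the same in free energy for 222, the other way round for none and too close to call for 56; the count holds this pair too. Turning to a further pair of the class, the gap in electronic energy stands for the gap in free energy, give or take 1.0 kcal/mol in eight cases of ten; the barriers themselves move at least twice as far: 13.8 kcal/mol in the median against 0.5 kcal/mol; none of these numbers says how accurate the harmonic treatment is. Worked on this pair: a move of 1.8 kcal/mol, beyond the 1.0 kcal/mol that eight of ten keep; the pair's order holds: the methylsulfonyl member has the lower barrier in electronic energy and in free energy.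

How often such an estimate holds was counted on some computed cases of the class; for further cases it may hold less often.

On the same geometries the more reliable ωB97M-V/def2-TZVP gives electronic barriers of 16.5 kcal/mol for the methylsulfonyl member and 19.0 kcal/mol for the methyl member. In free energy, by the same corrections as above, they become 31.5 kcal/mol for the methylsulfonyl member and 32.2 kcal/mol for the methyl member, so there the two barriers are too close to rank.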